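I read the drawing: `CCc1cccc([C:3]#[N+:9][S-:4])c1.CO[CH:6]=[CH2:1]>>CCc1cccc([C:3]2=[N:9][S:4][CH2:1][C@@H:6]2OC)c1`. C3 carries the aryl ring, a benzene ring with an ethyl group meta to it. N9 stands next to C3 and bears the formal positive charge. S4 is the terminal atom, bonded to N9, and bears the formal negative charge. In the alkene, C6 carries the methoxy group and C1 is a methylene end. C3-C6 forms and S4-C1 forms. C6-C1 drops to a single bond. C3-N9 is drawn triple on the left and double on the right. The product holds a five-membered ring. The step drawn here, read from left to right, is a 1,3-dipolar cycloaddition of a nitrile sulfide to an alkene.

Now I ask what is open. How high is the barrier of this step? Which kind of energy do I mean when I say barrier? How far does the number move from one kind to the next? I fix my reference: the level is ωB97M-V/def2-TZVP//B3LYP-D3(BJ)/def2-SVP in the gas phase and the energies are given in electronic energy, unless something else is named; a barrier is counted from the separated molecules.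

I start from the bare electronic energy, and in the calculation the step has a barrier of 13.5 kcal/mol in electronic energy above the separated molecules at ωB97M-V/def2-TZVP//B3LYP-D3(BJ)/def2-SVP in the gas phase. I take the next kind. The step now carries a barrier of 14.2 kcal/mol in electronic energy with zero-point energy above the separated molecules at ωB97M-V/def2-TZVP//B3LYP-D3(BJ)/def2-SVP in the gas phase. I move on to enthalpy. Going from electronic energy to enthalpy at B3LYP-D3(BJ)/def2-SVP in the gas phase moves the barrier, counted from the separated molecules, by 0.3 kcal/mol, which counts as about the same. That leaves the step with a barrier of 13.8 kcal/mol in enthalpy above the separated molecules at ωB97M-V/def2-TZVP//B3LYP-D3(BJ)/def2-SVP in the gas phase.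

Free energy comes next, and I keep the harmonic treatment for now. Going from electronic energy to free energy (harmonic, 1 atm) at B3LYP-D3(BJ)/def2-SVP in the gas phase raises the barrier, counted from the separated molecules, by 13.4 kcal/mol. I write down a barrier of 26.9 kcal/mol in free energy (harmonic, 1 atm) above the separated molecules at ωB97M-V/def2-TZVP//B3LYP-D3(BJ)/def2-SVP in the gas phase.

Now the soft vibrations. The treatment after Grimme places each vibration's entropy between that of a harmonic oscillator and that of a free rotor, the softer the vibration the closer to the rotor, and it leaves zero-point energy and enthalpy harmonic. With that treatment I get a barrier of 27.5 kcal/mol in free energy (low modes after Grimme, 1 atm) above the separated molecules at ωB97M-V/def2-TZVP//B3LYP-D3(BJ)/def2-SVP in the gas phase.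

I change the standard state. With the harmonic treatment the step has a barrier of 25.0 kcal/mol in free energy (harmonic, 1 M) above the separated molecules at ωB97M-V/def2-TZVP//B3LYP-D3(BJ)/def2-SVP in the gas phase. With the low modes after Grimme it has a barrier of 25.6 kcal/mol in free energy (low modes after Grimme, 1 M) above the separated molecules at ωB97M-V/def2-TZVP//B3LYP-D3(BJ)/def2-SVP in the gas phase.

Where does the step lead? The step ends with a reaction energy in electronic energy between the minima at the two ends of the path at ωB97M-V/def2-TZVP//B3LYP-D3(BJ)/def2-SVP in the gas phase that comes to -39.7 kcal/mol. The path also shows a reaction energy in electronic energy between the minima at the two ends of the path at B3LYP-D3(BJ)/def2-SVP in the gas phase that comes to -29.9 kcal/mol.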